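Look first at what is drawn. The diene ring of `N#C[C:9]1=[CH:7]C[CH:1]=[CH:2]1` has a cyano group on C9, and `C[C:9]1=[CH:7]C[CH:1]=[CH:2]1` has a methyl group on that same carbon; the partner in both reactions is acrylonitrile, `[CH2:3]=[CH:8]C#N`. C9 is an inner carbon of the diene. It gains no new bond to the partner, but it sits right next to C7, one of the two diene ends that do. The other end, C1, lies on the far side of C2. In the partner, C8 carries its own cyano group and C3 is the methylene end. C7-C3 forms and C1-C8 forms, closing a bridged ring system, while C9-C2 rises to a double bond and C7-C9, C2-C1 and C3-C8 each drop to a single bond. Both reactions go through an endo transition state in which the reacting atoms form a ring of six atoms.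

The forecaster reasoned that a methyl group on C9 would feed electron density into the diene and make it a better donor toward acrylonitrile. It expected a cyano group there to withdraw density and leave the two partners mismatched. The forecaster concluded that the methyl member would have the lower barrier. It guessed the size of the gap from what such a swap should do on a diene carbon that forms no bond itself.

Energies are given in electronic energy at ωB97M-V/def2-TZVP//B3LYP-D3(BJ)/def2-SVP in the gas phase, unless something else is named, and a barrier is counted from the separated molecules. The blind forecast that the methyl member would have the lower barrier holds: the barrier in electronic energy above the separated molecules at ωB97M-V/def2-TZVP//B3LYP-D3(BJ)/def2-SVP in the gas phase for the cyano member, 15.2 kcal/mol, is higher than that for the methyl member, 13.3 kcal/mol. On the size of the gap, the blind forecast of 2.5 kcal/mol for the gap by which the methyl member would lie below the other, both barriers taken in electronic energy above the separated molecules at ωB97M-V/def2-TZVP//B3LYP-D3(BJ)/def2-SVP in the gas phase, came out 0.6 kcal/mol too large, which counts as a hit. For the pair, the barrier in electronic energy above the separated molecules at ωB97M-V/def2-TZVP//B3LYP-D3(BJ)/def2-SVP in the gas phase of the cyano member lies 1.9 kcal/mol above that of the methyl member.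

The group on C9 stands next to C7. The bond to look at now is C7-C3, and then C1-C8. The bond orders are of Wiberg's kind, in the IAO basis, at B3LYP-D3(BJ)/def2-SVP. How far has each new bond come in each member? In the optimised structure of the methyl member, C7-C3 at the transition state of the methyl member, 2.07 Å, is shorter than C1-C8, 2.44 Å. In that of the cyano member, C1-C8 at the transition state of the cyano member, 2.45 Å, is longer than C7-C3, 2.07 Å. On bond progress, at the transition state of the methyl member, C1-C8 is less advanced than C7-C3. Likewise, at the transition state of the cyano member, C1-C8 is less advanced than C7-C3. Across the pair, the two members are about the same in the C7-C3 distance, the C1-C8 distance, the share of its change in bond order that C7-C3 has made and the share of its change in bond order that C1-C8 has made, all at the transition state. Along the reaction path, the transition state is early in both members.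

The step ends at `N#C[C:9]1=[CH:2][C@H:1]2C[C@@H:7]1[CH2:3][C@H:8]2C#N` for the cyano member and at `C[C:9]1=[CH:2][C@@H:1]2C[C@H:7]1[CH2:3][C@@H:8]2C#N` for the methyl member. Each product has a double bond at C9-C2 and keeps its group on C9. The reaction energy in electronic energy between the separate, relaxed molecules of the two sides at ωB97M-V/def2-TZVP//B3LYP-D3(BJ)/def2-SVP in the gas phase for the methyl member, -32.9 kcal/mol, is lower than that for the cyano member, -31.3 kcal/mol. One last look at the two barriers: the barrier in electronic energy above the separated molecules at B3LYP-D3(BJ)/def2-SVP in the gas phase for the methyl member, 8.0 kcal/mol, is lower than that for the cyano member, 9.3 kcal/mol.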